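Notes to self on the ring opening `C[C-:6]1[NH+]=[N:9][CH2:5][NH:4]1>>[H]/[N:4]=[C:6](\C)N[N:9]=[CH2:5]`. What the forecaster could see: the two drawn structures, the bonds that change, the method and medium, and the questions asked. What stayed hidden from it: every computed energy, length, bond order and charge.

Reading the drawing first. The reactant `C[C-:6]1[NH+]=[N:9][CH2:5][NH:4]1` is a ring of five atoms. C6 carries the methyl group and a formal negative charge, and the ring nitrogen next to it carries a hydrogen and a formal positive charge. C5 is a methylene group between N4 and N9. In the step C5-N4 breaks. C6-N4 rises to a double bond, C5-N9 rises to a double bond, and the double bond between N9 and the positive nitrogen drops to a single bond. The product `[H]/[N:4]=[C:6](\C)N[N:9]=[CH2:5]` is an open chain drawn free of formal charges, and N4 keeps its hydrogen.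

Now the forecast. The forecaster reasoned that the ring alone keeps the two formal charges apart. It pictured one push of electrons: the pair on C6 would fold toward N4, the pair of the breaking bond would slide toward N9, and the positive nitrogen would be neutralised. The forecaster argued that no proton has to move, so the motion should be a plain stretch of one bond with the ring unfolding. The forecaster judged the reactant to be high in energy and the product to be a neutral conjugated chain, so it expected a low barrier. From the same reasoning it expected an early transition state, with the breaking bond stretched only somewhat beyond a normal single bond.

On to the calculation, geometry first. The optimised structures have C5-N4 measuring 1.49 Å at the reactant end of the path and C5-N4 measuring 1.80 Å at the transition state. The forecast of 1.95 Å for C5-N4 was 0.15 Å too long, which counts as a hit.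

Next question: how far along is the breaking bond at the saddle point, whose reacting atoms form a ring of five? For the bookkeeping, the bond orders are of Wiberg's kind, in the IAO basis and the charges are IAO charges, at B3LYP-D3(BJ)/def2-SVP. The saddle point shows a C5-N4 bond order of 0.61 at the transition state, and C5-N4 stands at 41% of its change in bond order. The two bonds that go toward double bonds come with a C6-N4 bond order of 1.44 and a C5-N9 bond order of 1.37. As for the course of the path, the path runs in one stage. On the position of the saddle point, the blind forecast that the transition state would be early does not hold: this is a central transition state.

Energies come at the end. Convention for these notes: the level is ωB97M-V/def2-TZVP//B3LYP-D3(BJ)/def2-SVP in the gas phase and the energies are given in electronic energy, unless something else is named; a barrier is counted from the minimum at the reactant end of the path. From end to end the calculation gives a reaction energy in electronic energy between the minima at the two ends of the path at ωB97M-V/def2-TZVP//B3LYP-D3(BJ)/def2-SVP in the gas phase that comes to -24.3 kcal/mol. The climb to the saddle point comes out as a barrier in electronic energy above the minimum at the reactant end of the path at ωB97M-V/def2-TZVP//B3LYP-D3(BJ)/def2-SVP in the gas phase that comes to 8.5 kcal/mol. The blind forecast of 9.0 kcal/mol for the barrier in electronic energy above the minimum at the reactant end of the path at ωB97M-V/def2-TZVP//B3LYP-D3(BJ)/def2-SVP in the gas phase was 0.5 kcal/mol too high, which counts as a hit.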